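`COC(=O)C[N+:7](=[CH2:3])[O-:9].O=C1OC[CH:6]=[CH:1]1`

The ring in which the bonds change has five members: C3, N7 and O9 from `[CH2:3]=[N+:7]([O-:9])CC(=O)OC`, and C6 and C1 from `O=C1[CH:1]=[CH:6]CO1`. In the first molecule N7 carries a formal positive charge, is drawn with a double bond to the methylene carbon C3, and holds the negatively charged O9 as well as the methylene group that leads to the methyl ester. In the second molecule C6 and C1 are the two alkene carbons of an unsaturated lactone, with C1 next to the carbonyl carbon and C6 next to the ring methylene group. Two bonds form, C3-C6 and O9-C1. C3-N7 drops to a single bond, and C6-C1 drops to a single bond as well. The product `COC(=O)C[N:7]1[CH2:3][C@@H:6]2COC(=O)[C@@H:1]2[O:9]1` has a new ring fused to the lactone along C6-C1, and the saddle point located for the step is the endo one.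

What remains open is a matter of bookkeeping. How high is the climb to this saddle point, and from which starting point is it counted? What do other levels give on the same geometries, and what does a surrounding medium do to the number?

A convention comes before any value: energies are given in electronic energy at ωB97M-V/def2-TZVP//B3LYP-D3(BJ)/def2-SVP in the gas phase, unless something else is named, and a barrier is counted from the separated molecules. Under that convention the cycloaddition has a barrier of 11.5 kcal/mol in electronic energy above the separated molecules at ωB97M-V/def2-TZVP//B3LYP-D3(BJ)/def2-SVP in the gas phase.

A second starting point is open to a reaction of two molecules. For it the calculation finds a barrier of 20.3 kcal/mol in electronic energy above the complex of the two partners at ωB97M-V/def2-TZVP//B3LYP-D3(BJ)/def2-SVP in the gas phase. The distance between the two zeros is also available at the level of the geometries: counted from the complex of the two partners the barrier in electronic energy at B3LYP-D3(BJ)/def2-SVP in the gas phase is 12.0 kcal/mol higher than counted from the separated molecules. The depth of the complex is no sharp number here: in a double-zeta basis close partners borrow each other's basis functions, and that lowers both the complex and the transition state by a few kcal/mol against the separated molecules.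

The level of theory is the next variable, with the structures held fixed. Side by side, on the geometries optimised at B3LYP-D3(BJ)/def2-SVP, the saddle point's and those of the minima on both sides, the barrier in electronic energy above the separated molecules in the gas phase comes to 3.4 kcal/mol at B3LYP-D3(BJ)/def2-SVP, 5.9 kcal/mol at ωB97X-D/def2-SVP, 12.7 kcal/mol at ωB97X-D/def2-TZVP and 11.5 kcal/mol at ωB97M-V/def2-TZVP. Expressed as shifts, set against B3LYP-D3(BJ)/def2-SVP, ωB97X-D/def2-SVP//B3LYP-D3(BJ)/def2-SVP raises the barrier, counted from the separated molecules, by 2.4 kcal/mol, both in electronic energy in the gas phase. With the other basis, set against B3LYP-D3(BJ)/def2-SVP, ωB97X-D/def2-TZVP//B3LYP-D3(BJ)/def2-SVP raises the barrier, counted from the separated molecules, by 9.3 kcal/mol, both in electronic energy in the gas phase.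

The medium is the remaining variable, and two solvents were treated, each with two continuum models. For toluene, going from the gas phase to a conductor-like polarizable continuum model of toluene at B3LYP-D3(BJ)/def2-SVP, in electronic energy, raises the barrier, counted from the separated molecules, by 2.4 kcal/mol. In the second description of toluene, going from the gas phase to the SMD (solvation model based on density) continuum model of toluene at B3LYP-D3(BJ)/def2-SVP, in electronic energy, raises the barrier, counted from the separated molecules, by 2.9 kcal/mol. For acetonitrile, going from the gas phase to a conductor-like polarizable continuum model of acetonitrile at B3LYP-D3(BJ)/def2-SVP, in electronic energy, raises the barrier, counted from the separated molecules, by 4.6 kcal/mol. Finally, going from the gas phase to the SMD (solvation model based on density) continuum model of acetonitrile at B3LYP-D3(BJ)/def2-SVP, in electronic energy, raises the barrier, counted from the separated molecules, by 4.5 kcal/mol.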